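`c1ccc(S[C:4]([CH:8]=[CH2:6])=[CH2:1])cc1.N#C[C:9]#[C:3]C#N>>N#C[C:9]1=[C:3](C#N)[CH2:1][C:4](Sc2ccccc2)=[CH:8][CH2:6]1`

`O=S(=O)(c1ccccc1)[C:4]([CH:8]=[CH2:6])=[CH2:1].N#C[C:9]#[C:3]C#N>>N#C[C:9]1=[C:3](C#N)[CH2:1][C:4](S(=O)(=O)c2ccccc2)=[CH:8][CH2:6]1`

The two reactions drawn here belong to one class: read from left to right, each is a Diels-Alder reaction with an alkyne as the dienophile.

A single change separates the two structures: the phenylthio member has a phenylthio group on C4, and the phenylsulfonyl member has a phenylsulfonyl group there, whose sulfur bears two oxygen atoms in addition to the phenyl ring. In each member the diene is a chain of four carbons, C1, C4, C8 and C6, with the double bonds C4-C1 and C6-C8 joined through the single bond C8-C4, and with methylene ends at C1 and C6. The partner, the same in both members, is dicyanoacetylene, an alkyne whose carbons C9 and C3 each bear a cyano group. Two bonds form, C6-C9 and C1-C3, and no bond breaks. C4-C1 and C6-C8 each drop to a single bond, and C8-C4 rises to a double bond. C9-C3, a triple bond in the alkyne, is a double bond in the product. The changed group sits on an inner carbon of the diene: C4 forms no new bond itself and stands next to C1, which does. Each product is a ring of six carbons in the sequence C9, C3, C1, C4, C8, C6, with the cyano groups on C9 and C3 and the phenylthio or phenylsulfonyl group on C4.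

All barriers here are electronic energies from one level, B3LYP-D3(BJ)/def2-SVP; two barriers that lie 1.0 kcal/mol or less apart count as too close to call; the energies in both media rest on the geometries optimised in the gas phase; either member's barrier starts from the separated molecules.

In the gas phase, the phenylthio member has a barrier of 7.6 kcal/mol and the phenylsulfonyl member one of 9.0 kcal/mol: the phenylthio member has the lower barrier, by 1.4 kcal/mol.

In a conductor-like polarizable continuum model of acetonitrile one finds a barrier of 5.7 kcal/mol for the phenylthio member and of 7.1 kcal/mol for the phenylsulfonyl member, a gap of 1.4 kcal/mol with the phenylthio member as the lower.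

The barriers move by -1.9 kcal/mol for the phenylthio member and by -1.9 kcal/mol for the phenylsulfonyl member between the gas phase and the conductor-like model of acetonitrile; the gap, the phenylsulfonyl member's barrier less the phenylthio member's, stays at +1.4 kcal/mol: unchanged to the tenth.

Over 195 counted pairs, made of 214 reactions of this class, a single barrier moves by a median of 0.7 kcal/mol, the gap of a pair by a median of 0.5 kcal/mol, signs left aside; eight of ten gaps stay within 0.9 kcal/mol; of the 122 pairs whose gap is called in the gas phase, the order in the conductor-like model of acetonitrile is the same in 108, the reverse in none and too close to call in 14; the class's count takes in this pair too.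

When a further pair of the class is taken up, the gap in the conductor-like model of acetonitrile is usually found within 0.9 kcal/mol of the gap in the gas phase; a single barrier moves further, though by less than twice as much: 0.7 kcal/mol in the median against 0.5 kcal/mol; these numbers leave aside how near the continuum model comes to the truth.

With 0.0 kcal/mol, the move of this pair's gap lies within the allowance of 0.9 kcal/mol; the pair's order holds: the phenylthio member has the lower barrier in the gas phase and in the conductor-like model of acetonitrile.

How often such an estimate holds was counted on some computed cases of the class; for further cases it may hold less often.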